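Two bonds have to be made in `C1CC1[N+:4](=[CH2:9])[O-:7].C/[CH:6]=[N:5]/C>>C[C@H:6]1[O:7][N:4](C2CC2)[CH2:9][N:5]1C`: C9-N5 and O7-C6. As drawn, from left to right, this step is a 1,3-dipolar cycloaddition of a nitrone to an imine. As drawn, no bond breaks outright: C9-N4 drops to a single bond, and N5-C6 drops to a single bond in the same step. The nitrone `C1CC1[N+:4](=[CH2:9])[O-:7]` supplies a chain of three atoms. C9 is its methylene end, bearing two hydrogens and double-bonded to N4. N4 carries a formal positive charge and is also bonded to O7, the other end of the chain, which carries a formal negative charge. The third substituent on N4 is a cyclopropyl group, a three-membered carbon ring attached through one of its carbons. The imine `C/[CH:6]=[N:5]/C` supplies two atoms, C6 and N5, joined by a double bond. C6 bears a methyl group and one hydrogen, and N5 bears a methyl group. The two ends of the nitrone chain pair with the two imine atoms: the methylene carbon C9 bonds to the imine nitrogen N5, and the oxygen O7 bonds to the imine carbon C6. The product `C[C@H:6]1[O:7][N:4](C2CC2)[CH2:9][N:5]1C` contains a new saturated ring of five atoms, made up of one oxygen, two nitrogens and two carbons, and it carries no formal charges. In this ring, C9 is a methylene group between two nitrogens, and C6 is a stereocentre bearing methyl, hydrogen, O7 and N5. On geometries from B3LYP-D3(BJ)/def2-SVP throughout: electronic energies in the gas phase, with barriers from the separated molecules. The transition state computed for this step is the endo one; the exo one lies lower in energy. This step's barrier is 15.5 kcal/mol at B3LYP-D3(BJ)/def2-SVP and 18.2 kcal/mol at ωB97M-V/def2-TZVP: it moves by +2.7 kcal/mol. Of its class 56 steps are computed alike: for them that move has a median of +3.3 kcal/mol, and eight of ten lie between +2.1 kcal/mol and +4.5 kcal/mol: this step lies inside that span. The barrier at B3LYP-D3(BJ)/def2-SVP with the class's median added came within 1.2 kcal/mol of the barrier at ωB97M-V/def2-TZVP in eight of ten or more of these steps: allow for as much on a next step of the class. This step's own sum, 18.8 kcal/mol, misses its barrier at ωB97M-V/def2-TZVP by 0.6 kcal/mol: within the allowance; without the median added the miss is 2.7 kcal/mol; this step is itself among the 56 steps counted.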